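`Br[C:9]#[N+:3][O-:1].COC(=O)[C:6](C(F)(F)F)=[O:8]`

The ring of reacting atoms at the saddle point has five members, O1, N3 and C9 from one molecule and O8 and C6 from the other, in the reaction `Br[C:9]#[N+:3][O-:1].COC(=O)[C:6](C(F)(F)F)=[O:8]>>COC(=O)[C@:6]1(C(F)(F)F)[O:1][N:3]=[C:9](Br)[O:8]1`. As drawn, from left to right, this step is a 1,3-dipolar cycloaddition of a nitrile oxide to a carbonyl group.

The nitrile oxide `[O-:1][N+:3]#[C:9]Br` is a chain of four heavy atoms. Bromine stands on C9, C9 is joined to N3 by a triple bond, and N3 is joined to O1 by a single bond. The formal positive charge is drawn on N3, the formal negative charge on O1. The partner `COC(=O)[C:6](=[O:8])C(F)(F)F` contains two carbonyl groups, and the one that reacts is the ketone, with C6 doubly bonded to O8. C6 has three neighbours as drawn: O8, the carbon of a trifluoromethyl group and the carbonyl carbon of a methyl ester group. That ester group and the trifluoromethyl group keep all their drawn bonds, and so does the bromine on C9.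

Two bonds form in this step. C9-O8 joins the carbon end of the nitrile oxide to the ketone oxygen, and O1-C6 joins its oxygen end to the ketone carbon. Each new bond therefore links a carbon to an oxygen, and no new carbon-carbon bond arises. O8-C6 drops to a single bond. C9-N3 is drawn triple in the nitrile oxide and double in the product. The link between O1 and N3 is drawn single on both sides.

The product `COC(=O)[C@:6]1(C(F)(F)F)[O:1][N:3]=[C:9](Br)[O:8]1` has a new ring, closed by C9-O8 and O1-C6, and it carries no formal charges. C6 now bears O1, O8, the trifluoromethyl group and the ester group, and is drawn as a stereocentre. C9 bears bromine, O8 and the double bond to N3.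

B3LYP-D3(BJ)/def2-SVP, gas phase, for energies, geometries and harmonic frequencies alike; in this class two molecules meet at the saddle point, and both barriers count from the separated molecules. The energy that vibrations keep at absolute zero, the zero-point energy, differs between starting point and saddle point: that difference is added. In electronic energy 2.5 kcal/mol, with zero-point energy 3.1 kcal/mol: this reaction's correction comes to +0.6 kcal/mol. In the 47 reactions counted for this class the median correction is +1.0 kcal/mol, four in five from +0.7 kcal/mol to +1.7 kcal/mol. For a further reaction of the class: its electronic barrier plus 1.0 kcal/mol, margin 0.7 kcal/mol: enough in at least four of five counted reactions. Here: 3.5 kcal/mol by the sum, 3.1 kcal/mol by the calculation: 0.4 kcal/mol apart, inside the margin.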